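Two bonds have to be made in `Br[C:4]#[N+:3][O-:9].c1coc([CH:2]=[O:7])n1>>Br[C:4]1=[N:3][O:9][C@H:2](c2ncco2)[O:7]1`, C4-O7 and O9-C2, and the bonds to give way are the multiple bonds C4-N3 and O7-C2, each of which keeps a bond between its atoms. As drawn, from left to right, this step is a 1,3-dipolar cycloaddition of a nitrile oxide to a carbonyl group. The nitrile oxide is an open chain of four heavy atoms: bromine on C4, C4 joined by a triple bond to N3, and N3 joined by a single bond to O9. N3 carries the formal positive charge and O9 the formal negative charge, and the three atoms C4, N3 and O9 are the unit that adds across the carbonyl group. The other partner is an aldehyde: C2 bears a hydrogen, is joined by a double bond to O7, and carries an oxazole ring through the ring carbon that stands between the ring nitrogen and the ring oxygen. That five-membered ring has no labelled atom, and none of its bonds changes in this step. The pairing as drawn joins the negatively charged O9 to the carbonyl carbon C2, and the bromine-bearing C4 to the carbonyl oxygen O7. C4-N3 drops to a double bond and O7-C2 drops to a single bond. The nitrile oxide thus brings three ring atoms and the aldehyde brings two. In the product a new five-membered ring runs through C4, N3, O9, C2 and O7, and the formal charges are gone. C4 keeps its bromine and now bears O7 as well, while C2 is a stereocentre with its hydrogen, the oxazole ring, O7 and O9. Gas phase, electronic energies, barriers from the separated molecules; the geometries come from B3LYP-D3(BJ)/def2-SVP. This step's barrier is 14.9 kcal/mol at M06-2X/def2-TZVP and 11.1 kcal/mol at ωB97M-V/def2-TZVP: it moves by -3.8 kcal/mol. The class's own record, 42 steps computed alike: a median move of -3.3 kcal/mol, eight of ten from -3.6 kcal/mol to -2.8 kcal/mol: this step lies under the lower end of that span. A next step of this class computed alike: its barrier at M06-2X/def2-TZVP plus the class's median, give or take 0.5 kcal/mol, is what to expect at ωB97M-V/def2-TZVP: it held in eight of ten or more of these steps. For this step the sum is 11.6 kcal/mol and the barrier at ωB97M-V/def2-TZVP 11.1 kcal/mol: 0.5 kcal/mol apart, within the allowance; the allowance is the longer of the span's two sides, so a step beyond the span's nearer end can still lie within the allowance; taken as it is, the barrier at M06-2X/def2-TZVP misses that at ωB97M-V/def2-TZVP by 3.8 kcal/mol; this step is itself among the 42 steps counted.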